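`[CH:1]#[N+:3][S-:6].CC(=O)O[C:4]1=[CH:8]CCCC1`

What does exchanging the acetoxy group on C4 for an acetyl group do to the barrier of this ring closure, and what differs at the transition state?

Both reactions begin with the same small molecule, `[CH:1]#[N+:3][S-:6]`, and both of its partners are built on a cyclohexene ring. The acetoxy member is drawn as `[CH:1]#[N+:3][S-:6].CC(=O)O[C:4]1=[CH:8]CCCC1>>CC(=O)O[C@:4]12CCCC[C@H:8]1[CH:1]=[N:3][S:6]2`, and the acetyl member as `[CH:1]#[N+:3][S-:6].CC(=O)[C:4]1=[CH:8]CCCC1>>CC(=O)[C@@:4]12CCCC[C@@H:8]1[CH:1]=[N:3][S:6]2`. In both, C1 and S6 are the two ends of the small molecule, with N3 between them. In both, C1-C8 forms, S6-C4 forms, C8-C4 drops to a single bond, C1-N3 drops from a triple to a double bond, and a ring closes through C1, N3, S6, C4 and C8.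

The one difference is the group on C4. In the acetoxy member an oxygen atom is attached to C4; in the acetyl member a carbonyl carbon is attached to C4. The change therefore sits directly on a reacting atom, one that gains a bond to S6. Its neighbour C8 carries a hydrogen and the ring in both members.

Does the exchange alter the barrier, and in which direction? Does it alter how far S6-C4 and C1-C8 have come at the transition state? Where does charge sit on the reacting atoms in each member?

For the energies, barriers are counted from the separated molecules; unless something else is named they are given in electronic energy, in the gas phase, at ωB97M-V/def2-TZVP//B3LYP-D3(BJ)/def2-SVP. In the calculation, going from the acetoxy member to the acetyl member lowers the barrier in electronic energy above the separated molecules at ωB97M-V/def2-TZVP//B3LYP-D3(BJ)/def2-SVP in the gas phase by 2.6 kcal/mol, from 12.1 kcal/mol to 9.5 kcal/mol. Beside that stands a second pair of barriers: the barrier in electronic energy above the separated molecules at B3LYP-D3(BJ)/def2-SVP in the gas phase for the acetyl member, 3.9 kcal/mol, is lower than that for the acetoxy member, 6.0 kcal/mol.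

Now the two transition states, one beside the other. By bond order is meant the Wiberg bond order in the IAO basis, by charge the IAO charge, at B3LYP-D3(BJ)/def2-SVP. The transition state is early in both members. The group sits on C4. The bond to ask about is S6-C4, and then C1-C8 at the neighbouring atom. The two members are about the same in the share of its change in bond order that C1-C8 has made, the share of its change in bond order that S6-C4 has made and the charge on C1, all at the transition state. At the far end of the path, with the new ring closed, the reaction energy in electronic energy between the separate, relaxed molecules of the two sides at ωB97M-V/def2-TZVP//B3LYP-D3(BJ)/def2-SVP in the gas phase for the acetoxy member, -52.3 kcal/mol, is lower than that for the acetyl member, -49.7 kcal/mol.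

Back at the transition state, the charges on the reacting atoms remain. On C4 itself, the charge on C4 at the transition state of the acetoxy member, 0.20 e, is more positive than that at the transition state of the acetyl member, -0.04 e. One atom along the old double bond, the charge on C8 at the transition state of the acetoxy member, -0.20 e, is more negative than that at the transition state of the acetyl member, -0.13 e. At the other end of S6-C4, the charge on S6 at the transition state of the acetoxy member, -0.07 e, is more negative than that at the transition state of the acetyl member, 0.01 e.

Does the barrier in this pair go with the charge on S6?

In this pair the lower barrier in electronic energy above the separated molecules at ωB97M-V/def2-TZVP//B3LYP-D3(BJ)/def2-SVP in the gas phase goes with the more positive charge on S6 at the transition state.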